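Groups next to the reacting atoms as drawn, for my own later use: the reaction is `C/[CH:8]=[CH:5]/[CH:9]=[CH:10]\[C:6](C(=O)C(F)(F)F)=[C:7]=[O:3]>>C[C@H:8]1[CH:5]=[CH:9][CH:10]=[C:6](C(=O)C(F)(F)F)[C:7]1=[O:3]`. C8 is the end of the chain: it carries a methyl group and one hydrogen, and it is double-bonded to C5. C7 sits at the other end of the chain. It is the central carbon of the ketene unit, double-bonded to O3 on one side and to C6 on the other, with no hydrogen on it. C6 carries the second carbonyl group, the one with the trifluoromethyl group on it, and C6 is also bonded to C10. Between C8 and C6 the chain runs through C5, C9 and C10, with C5 and C9 joined by a single bond and C9 and C10 by a double bond.

One convention for these notes: by bond order is meant the Wiberg bond order in the IAO basis.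

Now the product side. C7-C8 forms, the one new bond of the step, and C8 ends up as a stereocentre bearing the methyl group and one hydrogen. The product is drawn as a six-membered ring of carbons. The carbonyl group with the trifluoromethyl group stays on C6, and O3 stays on C7 as a ring ketone. Going round the ring, C5-C8 drops to a single bond, C9-C5 rises to a double bond, C10-C9 drops to a single bond, C6-C10 rises to a double bond, and C7-C6 drops to a single bond.

As drawn, from left to right, this step is a six-electron ring closure of a dienylketene to a cyclohexa-2,4-dienone.

For the energies, unless something else is named, an energy here is an electronic energy at B3LYP-D3(BJ)/def2-SVP in the gas phase, and a barrier is counted from the minimum at the reactant end of the path.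

C7-C8 is the bond to look at along the path. 3% into the stretch of the path in which the bonds change, the electronic energy at B3LYP-D3(BJ)/def2-SVP in the gas phase stands at 2.5 kcal/mol above the minimum at the reactant end of the path; C7-C8 is 2.60 Å long (bond order 0.07).

Where does the transition state lie? The transition state comes at 52% of the stretch of the path in which the bonds change. How high is the barrier at that point? The climb comes out as a 6.7 kcal/mol barrier in electronic energy above the minimum at the reactant end of the path at B3LYP-D3(BJ)/def2-SVP in the gas phase. Right beside it stands an 11.1 kcal/mol barrier in electronic energy above the minimum at the reactant end of the path at ωB97M-V/def2-TZVP//B3LYP-D3(BJ)/def2-SVP in the gas phase.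

How far has the bond change come at the transition state? Judged by how far the bond change has come at the transition state, 32% (under 40% early, over 60% late), the transition state is early; the per cent of the stretch says where it lies on the way, which is another measure. At what point of the stretch is C7-C8 half changed? C7-C8 is half changed at 63% of the stretch of the path in which the bonds change. The path runs in one stage.

Once more the atoms to look at are C7 and C8. 95% into the stretch of the path in which the bonds change, the electronic energy at B3LYP-D3(BJ)/def2-SVP in the gas phase stands at 11.2 kcal/mol below the minimum at the reactant end of the path; C7-C8 is 1.65 Å long (bond order 0.88). At 95% of that stretch the path is not yet at its end: the energy there lies 9.8 kcal/mol above the minimum at the product end of the path. The step as a whole has a reaction energy in electronic energy between the minima at the two ends of the path at B3LYP-D3(BJ)/def2-SVP in the gas phase that comes to -21.0 kcal/mol.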